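`CO[C:4](=[CH2:9])[CH-:7][N+:3]#[C:2]c1ccco1`

A: C2-C9 has to be made and no bond has to be broken in `CO[C:4](=[CH2:9])[CH-:7][N+:3]#[C:2]c1ccco1>>CO[C:4]1=[CH:7][N:3]=[C:2](c2ccco2)[CH2:9]1`. C4-C9 drops to a single bond and C7-C4 rises to a double bond.

B: Read the reactant for me, atom by atom.

A: C2 carries the furan ring and stands at one end of a triple bond to N3. N3 is bound to C7 and C7 to C4. C4 holds the methoxy group and, through its double bond, the methylene carbon C9.

B: So the chain runs C9, C4, C7, N3, C2, and its two ends are the atoms of the new bond.

A: Yes, the ends of that chain join, so a ring closes. The product has a new five-membered ring attached to the furan, with the methoxy group on it. C7 keeps its one hydrogen and C9 its two.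

B: No hydrogen moves, then. The reactant carries a formal minus charge on C7 and a formal plus charge on N3, and the product carries neither. The triple bond of the reactant is a double bond in the product.

A: As drawn, from left to right, this step is a 1,5-electrocyclisation of a C-vinyl nitrile ylide.

B: Then state the terms and walk the path.

A: Unless the sentence names something else, read every energy as electronic energy at B3LYP-D3(BJ)/def2-SVP in the gas phase and every barrier as measured from the minimum at the reactant end of the path. The charges are IAO charges and the bond orders are of Wiberg's kind, in the IAO basis. Along the path the bonds change in one stage.

B: Where do C2 and C9 stand near the start of the stretch in which the bonds change?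

A: In the calculation, 1% into the stretch of the path in which the bonds change, the electronic energy at B3LYP-D3(BJ)/def2-SVP in the gas phase stands at 9.3 kcal/mol above the minimum at the reactant end of the path; C2-C9 is 2.75 Å long (bond order 0.11).

B: Where does the transition state lie?

A: The transition state lies at 33% of the stretch of the path in which the bonds change.

B: How high is it?

A: The climb comes out as a barrier of 12.6 kcal/mol at B3LYP-D3(BJ)/def2-SVP in the gas phase, in electronic energy, above the minimum at the reactant end of the path. Right beside it stands a barrier of 10.8 kcal/mol at ωB97M-V/def2-TZVP//B3LYP-D3(BJ)/def2-SVP in the gas phase, in electronic energy, above the minimum at the reactant end of the path.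

B: Is the transition state early or late?

A: Early or late is judged here by the bond order: the forming bond has come 26% of its way at the transition state (early under 40%, late over 60%), which makes it early; the place on the way, in per cent of the stretch, is a second measure.

B: At what point of the stretch is C2-C9 half changed?

A: C2-C9 is half changed at 52% of the stretch of the path in which the bonds change.

B: And where do C2 and C9 stand near the close of the stretch?

A: For C2 and C9, 99% into the stretch of the path in which the bonds change, the electronic energy at B3LYP-D3(BJ)/def2-SVP in the gas phase stands at 19.8 kcal/mol below the minimum at the reactant end of the path; C2-C9 is 1.64 Å long (bond order 0.95). The point at 99% of that stretch is not the path's end: its energy stands 18.2 kcal/mol above the minimum at the product end of the path. The calculation gives a reaction energy of -38.0 kcal/mol at B3LYP-D3(BJ)/def2-SVP in the gas phase, in electronic energy, between the minima at the two ends of the path.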